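`[BH3-:9][NH3+:6].C[C:3](C)=[N:7]c1ccncc1`

The bonds to settle are H6-N7, H9-C3, H6-N6 and B9-H9, and the step that holds them is drawn as `[BH3-:9][NH3+:6].C[C:3](C)=[N:7]c1ccncc1>>[BH2:9][NH2:6].C[CH:3](C)[NH:7]c1ccncc1`.

The step drawn here, read from left to right, is a transfer of two hydrogens from an amine borane to an imine.

Which molecule gives up the two hydrogens? It is the molecule on the left that contains boron. B9 carries H9 and two further hydrogens, along with a formal negative charge. N6 carries H6 and two further hydrogens, along with a formal positive charge.

Which molecule takes them up? It is the imine, whose double bond lies between C3 and N7. C3 bears two methyl groups. N7 bears a pyridine ring of six atoms, joined through the ring carbon opposite the ring nitrogen.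

What is new on the product side? H6-N7 forms, joining the hydrogen from N6 to the imine nitrogen. H9-C3 forms, joining the hydrogen from B9 to the imine carbon. C3-N7 drops to a single bond. The imine has become a secondary amine, and C3 is the central carbon of an isopropyl group on N7.

What is gone from the reactant side? H6-N6 breaks, and B9-H9 breaks. The boron product is drawn neutral, with two hydrogens on B9 and two on N6.

Throughout this class two molecules become two others; both reaction energies are differences between the separate, relaxed molecules of the two sides, product side less reactant side; energies, geometries and harmonic frequencies alike come from B3LYP-D3(BJ)/def2-SVP, gas phase; each species counts as an ideal gas at 1 atm, 298.15 K.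

The correction of this step is +4.2 kcal/mol: its reaction energy is -30.7 kcal/mol in electronic energy and -26.5 kcal/mol in free energy.

Zero-point energy and thermal enthalpy give +1.7 kcal/mol of the correction, the entropy term +2.5 kcal/mol.

Taking every class together, over 2,071 computed steps in which two molecules become two others, none larger than 23 non-hydrogen atoms, the corrections centre on a median of +1.9 kcal/mol, with four in five between +0.1 kcal/mol and +3.7 kcal/mol; where no class is known, add 1.9 kcal/mol to the electronic reaction energy and keep a margin of 1.8 kcal/mol. A step run backwards has the opposite correction, though, so that estimate holds only for steps like those counted.

+1.8 kcal/mol is the median correction of 127 counted steps of this one class; four in five of them lie from +1.1 kcal/mol to +2.8 kcal/mol; this step lies over that range.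

The class's rule gives a further step's reaction energy in free energy as its electronic reaction energy plus 1.8 kcal/mol, give or take 1.0 kcal/mol (how far that range reaches from its median); neither margin says how accurate a reaction energy is at this level: each measures the spread of the correction.

For this step the coarser estimate is -28.8 kcal/mol, the computed value -26.5 kcal/mol: 2.3 kcal/mol away, outside the coarser rule's margin of 1.8 kcal/mol.

The class's rule on this step: -30.7 kcal/mol plus 1.8 kcal/mol gives -28.9 kcal/mol, 2.4 kcal/mol from the computed -26.5 kcal/mol, outside the class's margin of 1.0 kcal/mol; on this step the rule by the count of molecules is the closer of the two.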